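The methyl member is drawn as `C[N+:2](=[CH2:5])[N-:1]C(=O)c1ccccc1.C[C:6]#[CH:8]>>C[N:2]1[CH2:5][C:6](C)=[CH:8][N:1]1C(=O)c1ccccc1`, and the methoxy member as `C[N+:2](=[CH2:5])[N-:1]C(=O)c1ccccc1.CO[C:6]#[CH:8]>>CO[C:6]1=[CH:8][N:1](C(=O)c2ccccc2)[N:2](C)[CH2:5]1`.

Each of the two reactions drawn here, read from left to right, is a 1,3-dipolar cycloaddition of an azomethine imine to an alkyne.

The single change between the two structures is the group on C6: the methyl member has a methyl group there, and the methoxy member has a methoxy group, bound to C6 through its oxygen. The other alkyne carbon, C8, carries a hydrogen in both. In each member the alkyne meets the same azomethine imine, a chain of the three atoms C5, N2 and N1. C5 is a methylene end, double-bonded to N2; N2 bears a methyl group and the formal positive charge; N1 bears a benzoyl group and the formal negative charge. In both reactions two bonds form, C5-C6 and N1-C8, and no bond breaks as drawn. C5-N2 drops to a single bond, and C6-C8, a triple bond in the alkyne, is a double bond in the product. The varied group thus stands directly on a reacting atom, the alkyne carbon that is joined to the methylene end. Each product is a neutral five-membered ring of two adjacent nitrogens and three carbons, with one double bond in the ring. In it, C6 keeps the varied group and C8 its hydrogen, while N2 and N1 keep their methyl and benzoyl groups.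

Gaps of 1.0 kcal/mol or less are left uncalled; both kinds of energy are computed on one set of geometries, optimised at B3LYP-D3(BJ)/def2-SVP, with the harmonic frequencies from there; all barriers here come from one level, B3LYP-D3(BJ)/def2-SVP, in the gas phase; both members' barriers are counted from the separated molecules; the free energies are for 298.15 K, each molecule taken as an ideal gas at 1 atm; the free energy, unlike the electronic energy, counts that two separate molecules give up free motion to reach one saddle point. In electronic energy, the methyl member has a barrier of 10.0 kcal/mol and the methoxy member one of 7.9 kcal/mol, a gap of 2.1 kcal/mol with the methoxy member as the lower. For the methyl member the barrier in free energy is 22.6 kcal/mol, for the methoxy member it is 20.9 kcal/mol; the methoxy member's is the lower by 1.7 kcal/mol. Between electronic energy and free energy the two barriers move by +12.6 kcal/mol (the methyl member) and +13.0 kcal/mol (the methoxy member); the methoxy member's barrier less the methyl member's makes a gap of -2.1 kcal/mol before the change and of -1.7 kcal/mol after, a move of 0.4 kcal/mol. For the 147 pairs counted in this class, which 168 reactions make up, a gap moves by 0.6 kcal/mol in the median where a barrier moves by 13.7 kcal/mol (sizes alone), and by 1.0 kcal/mol or less in eight pairs of ten; 103 of the pairs have a gap that is called in electronic energy: in free energy the order is kept in 92 of these, turned round in none and too close to call in 11; this pair is one of those counted. Should a further pair of this class come up, the gap in electronic energy stands for the gap in free energy, give or take 1.0 kcal/mol in eight cases of ten; a single barrier is another matter: its median move, 13.7 kcal/mol, is at least twice the gap's, 0.6 kcal/mol; none of these numbers says how accurate the harmonic treatment is. Worked on this pair: a move of 0.4 kcal/mol, within the allowance of 1.0 kcal/mol; and the order stands: the lower barrier is the methoxy member's in electronic energy and in free energy.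

How often such an estimate holds was counted on some computed cases of the class; for further cases it may hold less often.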